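In `C[C@H:2]1[C:9](=O)[CH:3]=[C:4]1[N+](=O)[O-]>>C/[CH:2]=[C:4](/[N+](=O)[O-])[CH:3]=[C:9]=O` a nitro group sits on C4, a methyl group and one hydrogen sit on C2, and C3 carries one hydrogen. C9 is a carbonyl carbon with its oxygen. The starting molecule is a four-membered ring ketone: C2, C9, C3 and C4 are the ring atoms, C3 and C4 share the ring's double bond, and C2 is a stereocentre lying between C9 and C4. C9-C2 breaks, and the ring opens to a chain. In the same step C3-C4 drops to a single bond, and C4-C2 and C9-C3 each rise to a double bond. C9 ends up as the central carbon of a ketene, double-bonded to C3 and to its oxygen. C2 is no longer a stereocentre, and the double bond it now shares with C4 is stereogenic.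

We have computed 40 reactions of this reaction's class ourselves and counted them into a card (a summary in numbers, counted over reactions of one class); as drawn, each of them is an electrocyclic ring opening of a cyclobutenone to a vinylketene; all of them start from a 4-methylcyclobutenone with a group at position 3; where a reaction has more than one path, the card counts the one that forms the new stereogenic double bond in the (E) form. The setting: electronic energy, ωB97M-V/def2-TZVP//B3LYP-D3(BJ)/def2-SVP, the gas phase; a barrier is measured from the minimum at the reactant end of the path. Half of the card's barriers lie under 31.4 kcal/mol, half over it; the middle eight tenths reach from 28.8 kcal/mol to 32.1 kcal/mol. The card's test on itself: each member is left out in turn and given the median of the others; the mean absolute error is 1.0 kcal/mol, and 78% of the estimates lie within two kcal/mol. For this reaction the estimate, the median of the other members, is 31.4 kcal/mol. This reaction's calculated barrier is 28.9 kcal/mol. The range of eight in ten of the card's barriers has this one at its lower edge, within 0.1 kcal/mol of that end. The estimate missed by 2.5 kcal/mol, too high; that is larger than the card's mean error of 1.0 kcal/mol. At the saddle point, C9-C2: between 2.09 Å and 2.14 Å in eight of ten of the card's reactions, 2.11 Å by the card's estimate, 2.07 Å in the calculation.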